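We begin with the bonds that change in this step: `[Pd:3](<-[P:1](C(C)(C)C)(C(C)(C)C)C(C)(C)C)([Br:4])[CH2:6][CH2:5]c1c(cc(c(c1)C(=O)N(Cc1ccc(C)cc1)C)O)O>>[PdH:3]<-1(<-[CH2:6]=[CH:5]1c1c(cc(c(c1)C(N(Cc1ccc(cc1)C)C)=O)O)O)(<-[P:1](C(C)(C)C)(C(C)(C)C)C(C)(C)C)[Br:4]`. By the drawing, Pd3-H5 forms, and C5-H5 breaks; C5 joins Pd3 as part of the bound alkene. The step is a beta-hydride elimination at palladium. At the start Pd3 carries tri-tert-butylphosphine and bromide. Behind both geometries and energies stands OrbMol v2, which is a neural network potential. The chain reaches Pd3 through C6, and C5 carries an aromatic ring with hydroxyl groups and an amide side chain. At the start H5 and C5 are held by Pd3 in an agostic contact, which the drawing omits. This is one step of the cycle, from a complex taken as already formed. At the start C6 stands across Pd3 from P1, at the end the former H5 from Br4, and no rearranged form was examined.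

The forecaster had the structures, the kind of step and a remark on the starting form, and no number. It reasoned that the agostic contact already filled the open site on Pd3, that little of the cost of bringing the hydrogen to the metal remained, and that the barrier should be small, mostly the further stretching of a weakened bond and the turn of C5 and C6 toward a side-on alkene. It judged the hydrogen well placed opposite bromide, a weak partner there, and noted that no ligand had to migrate, while the very bulky phosphine kept the metal low-coordinate and T-shaped. It thought the aryl ring on C5 would help twice, its conjugation stabilising the developing alkene and its electron-rich character letting the benzylic carbon tolerate hydride loss, with the distant amide doing little. It placed the product slightly uphill, a carbon-hydrogen bond and the agostic contact being traded for a palladium-hydrogen bond and a modest alkene hold under crowding. It pictured a late saddle point, near the hydride product, with Pd3-H5 almost formed and C5-H5 substantially broken.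

Now we turn to the calculated path. OrbMol v2 approximates ωB97M-V/def2-TZVPD; a small network taught at that level on similar steps corrected the electronic energies. Energies come first on the board, and geometry after them. Values are gas-phase electronic energy, measured from the first minimum, except where stated. We find a saddle point 2.0 kcal/mol above the start in electronic energy. The path started from a single starting conformer. Next to it we write a barrier of 1.5 kcal/mol in free energy (298 K, one atmosphere, Grimme's treatment of low modes). Thermal terms come from the uncorrected potential. Counted from the start, the final form is 2.0 kcal/mol lower in electronic energy. In free energy at 298 K, end minus start is -1.3 kcal/mol. In one direction, forward or back, the barrier is near the error of the method. Electronic energies hold no zero-point energy, and a hydrogen moves in this step.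

Where is the hydrogen at the top of the climb? In the reactant form C5-H5 is 1.21 Å, at the saddle point 1.64 Å. Pd3-H5 is 1.55 Å at the saddle and 1.50 Å in the product form. Pd3-C5 is 2.31 Å in the reactant form and 2.29 Å in the transition state. What happens to the other atoms around the metal? Pd3-C6 runs from 2.01 Å through 2.13 Å in the transition structure to 2.31 Å. C6-C5 goes from 1.48 Å through 1.40 Å at the transition state to 1.36 Å. Pd3-P1 runs from 2.43 Å in the reactant form to 2.37 Å in the transition structure and to 2.32 Å in the product form. Pd3-Br4 runs from 2.46 Å through 2.53 Å at the saddle to 2.56 Å. At the saddle point the angle P1-Pd3-H5 is 88°, in the product form 76°.

Now we hold the forecast against these numbers, line by line. On the barrier in electronic energy the forecaster said 6.0 kcal/mol, which is 4.0 kcal/mol too high. The guess for the end minus the start in electronic energy, 3.5 kcal/mol, turned out 5.5 kcal/mol too high. The guess for Pd3-H5 at the saddle point, 1.59 Å, ended up 0.04 Å too long. The forecast of 1.50 Å for C5-H5 in the transition structure came out 0.14 Å too short.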